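Start at the reactant end of the path, with the drawing in front of you. The reaction as drawn is `CC1(C)C=N[N@+:4]2(C)[CH-:6][C@H:7]12>>CC1(C)C=N[N:4](C)[CH:6]=[CH:7]1`.

Go through the left side atom by atom. N4 holds four bonds: to a methyl group, to the doubly bonded ring nitrogen, to C6 and to C7. It carries a formal plus charge. C6 has one hydrogen, is bonded to N4 and C7, and carries a formal minus charge. C7 also has one hydrogen, and it is bonded to N4, to C6 and to the ring carbon that bears two methyl groups. So N4, C6 and C7 make a three-membered ring. The reactant has a second ring as well, with five members, and the two rings share one bond.

Now the right side. The product has one ring, with six members. N4 carries no formal charge and is bonded to its methyl group, to the ring nitrogen and to C6, and C6 and C7 are joined by a double bond. One bond breaks and no new bond forms: N4-C7, the bond shared by the two rings, breaks. C6-C7 rises to a double bond. N4-C6 is drawn as a single bond on both sides. The carbon-nitrogen double bond and the three methyl groups stand unchanged in the two drawings.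

That leaves plain questions for anyone planning around this ring opening. Is there a stop on the way from the left side to the right? Where along the path does the transition state lie? How high is it? How far along does N4-C7 give way?

Some conventions for what comes next: energies are given in electronic energy at B3LYP-D3(BJ)/def2-SVP in the gas phase, unless something else is named, and a barrier is counted from the minimum at the reactant end of the path. Also, by bond order is meant the Wiberg bond order in the IAO basis, by charge the IAO charge.

The stop can be settled straight away: the path has a single stage. Now go into the stretch of the path in which the bonds change, and keep an eye on N4-C7, the bond that breaks. In the calculation, 9% into the stretch of the path in which the bonds change, the electronic energy at B3LYP-D3(BJ)/def2-SVP in the gas phase stands at 4.6 kcal/mol above the minimum at the reactant end of the path; N4-C7 is 1.60 Å long (bond order 0.80).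

Next, move on to the top of the pass. Where does it lie? The transition state comes at 57% of the stretch of the path in which the bonds change. The calculation assigns the pass a barrier of 14.4 kcal/mol in electronic energy above the minimum at the reactant end of the path at B3LYP-D3(BJ)/def2-SVP in the gas phase. Right beside that comes a barrier of 19.4 kcal/mol in electronic energy above the minimum at the reactant end of the path at ωB97M-V/def2-TZVP//B3LYP-D3(BJ)/def2-SVP in the gas phase.

What about the breaking bond itself? N4-C7 reaches half of its change at 58% of the stretch of the path in which the bonds change. Does the transition state sit nearer one end of the reaction or the other? Judged by how far the bond changes have come, the transition state is central.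

Then take the other side of the pass and look at N4-C7 once more. 73% into the stretch of the path in which the bonds change, the electronic energy at B3LYP-D3(BJ)/def2-SVP in the gas phase stands at 12.8 kcal/mol above the minimum at the reactant end of the path; N4-C7 is 1.95 Å long (bond order 0.34). The point at 73% of that stretch is not the path's end: its energy stands 85.2 kcal/mol above the minimum at the product end of the path. For the step as a whole, the calculation gives a reaction energy in electronic energy between the minima at the two ends of the path at B3LYP-D3(BJ)/def2-SVP in the gas phase that comes to -72.4 kcal/mol. With the geometries unchanged, a better level, ωB97M-V/def2-TZVP, gives this step a reaction energy of -64.6 kcal/mol.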